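How far along its path does the saddle point of the step `COC(=O)[C:5]1=[C:8](c2ccccc2)[CH2:4][S:9](=O)(=O)[CH2:2]1>>COC(=O)[C:5]([C:8](c1ccccc1)=[CH2:4])=[CH2:2].O=[S:9]=O` lie, how does that position go with the reaction energy, and does this step go with its class?

Two bonds have to break, C4-S9 and C2-S9, and three carbon-carbon bonds change their order: C4-C8 rises to a double bond, C5-C2 rises to a double bond, and C8-C5 drops to a single bond. No new bond appears between atoms that start apart.

The step drawn here, read from left to right, is a cheletropic loss of sulfur dioxide from a 3-sulfolene to a diene.

The reactant is a five-membered ring made of C5, C8, C4, S9 and C2, four carbons and one sulfur. Its only ring double bond joins C5 and C8. S9 stands between the two methylene carbons C4 and C2, and it carries two oxygen atoms, each drawn with a double bond to sulfur. C4 and C2 bear two hydrogens each and no other group.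

The substituents sit on the two carbons of the ring double bond. C5 bears the methyl ester group, through a direct bond to the carbonyl carbon, and C8 bears the phenyl group, through a direct bond to one of its ring carbons. The two bonds to sulfur therefore have different neighbours: C2 is attached to the ester-bearing C5, and C4 is attached to the phenyl-bearing C8.

The reaction as drawn breaks C4-S9 and C2-S9 in the same step, which opens the ring and gives two molecules. One is a diene, a chain of four carbons running C2, C5, C8, C4, with a methylene group at each end. The ester group stays on C5 and the phenyl group stays on C8, so both now sit on the two inner carbons of the chain, and the bonds within these groups are untouched. No hydrogen moves. The other product is sulfur dioxide, which is S9 with the same two oxygen atoms that it carried in the ring.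

How far a bond has come means the share that it has made of its change in Wiberg bond order between the path's two ends; energies are electronic, at B3LYP-D3(BJ)/def2-SVP, in the gas phase, counted from the minimum at the reactant end of the path. 19.8 kcal/mol is the barrier, -0.9 kcal/mol the reaction energy. The saddle point in numbers: C4-S9 2.27 Å (bond order 0.36) and C2-S9 2.37 Å (bond order 0.32). At the saddle point the two breaking bonds have come 56% of their way on the mean; its class, 408 steps computed alike, has a median of 54%, with eight of ten from 50% to 58%: this step lies inside that span. Cut in two at their median reaction energy, +1.1 kcal/mol, these steps stand so: the half with the lower reaction energies has its saddle points at a median of 54%, the other half at 55%: within a point of each other: in this class the two halves do not part; this step is of the half with the lower reaction energies. From class to class: of the 87 classes computed alike, the third whose median reaction energies are the most downhill (-107.9 kcal/mol to -31.5 kcal/mol) has its classes' saddle points at a median of 27%, the middle third 39%, the third at the uphill end (-9.5 kcal/mol to +39.7 kcal/mol) 51%; this step's class, at +1.1 kcal/mol, is of the last third; for related steps textbooks know this direction, the more downhill the earlier the saddle point, as the Hammond postulate. On a next step of this step's class allow for 4 points to either side of the class's median: eight of ten or more of its steps lie within that. Oxidised sulfur needs a larger basis than def2-SVP. On the same geometries the more reliable ωB97M-V/def2-TZVP gives this step a barrier of 33.5 kcal/mol and a reaction energy of +12.2 kcal/mol. In electronic energy the step is therefore uphill, not downhill. At ωB97M-V/def2-TZVP the median reaction energy for this step's class would be about +14 kcal/mol in place of +1.1 kcal/mol.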